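`C[Se@@:3](=[O:5])[C@@:9](C)(C=O)[CH3:2]`

Start at the selenium. Se3 carries a methyl group, a double bond to O5 and a single bond to C9, and the drawing gives it a defined configuration. C9 is a quaternary carbon: beside Se3 it bears a formyl group, an unlabelled methyl group and the methyl carbon C2. One of the three hydrogens on C2 is called H2 here. The formyl group has no label on any of its atoms, and its carbon-oxygen double bond stands on both sides of the arrow.

The step as drawn: `C[Se@@:3](=[O:5])[C@@:9](C)(C=O)[CH3:2]>>C[Se:3][OH:5].C[C:9](C=O)=[CH2:2]`

As drawn, from left to right, this step is a selenoxide syn elimination.

One molecule goes in and two come out, one holding the selenium and one holding the carbon skeleton. O5 and H2 are the pair that become bonded: H2-O5 forms. H2-C2 breaks, taking that hydrogen off the methyl carbon. C9-Se3 breaks, and this is the bond that separates the two products. C2-C9 rises to a double bond. Se3-O5 drops to a single bond. So one bond forms, two break and two change order. At the saddle point the reacting atoms Se3, O5, H2, C2 and C9 form a ring of five atoms, and the formyl group's carbonyl is s-trans to the forming C2-C9 double bond.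

The selenium product is a selenenic acid, with a hydroxyl group on Se3 and the methyl group still in place. The carbon product is an aldehyde whose new double bond ends in a methylene group at C2 and stands right next to the formyl group.

The geometries come from B3LYP-D3(BJ)/def2-SVP; the barriers, electronic energies in the gas phase, count from the reactant at its lowest located minimum. This step's barrier is 12.6 kcal/mol at B3LYP/def2-SVP and 13.3 kcal/mol at B3LYP-D3(BJ)/def2-SVP: it moves by +0.7 kcal/mol. The 62 steps of its class computed alike show +0.7 kcal/mol in the median for that change, eight of ten between +0.1 kcal/mol and +1.1 kcal/mol: this step lies inside that span. For a next step of this class computed alike: add the class's median to the barrier at B3LYP/def2-SVP and allow for 0.6 kcal/mol: in eight of ten or more of these steps the sum lay that near the barrier at B3LYP-D3(BJ)/def2-SVP. For this step too the sum came within the allowance: 13.3 kcal/mol, 0.0 kcal/mol from its barrier at B3LYP-D3(BJ)/def2-SVP; taken as it is, the barrier at B3LYP/def2-SVP misses that at B3LYP-D3(BJ)/def2-SVP by 0.7 kcal/mol; this step is itself among the 62 steps counted. With the geometries unchanged, a better level, ωB97M-V/def2-TZVP, gives this step a barrier of 22.6 kcal/mol.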